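Notes on this one, for later. Bonds to make in `CCOC(=O)[N-:4]/[N+:7](C)=[N:9]/C.CC(=O)[C:1]#[CH:6]>>CCOC(=O)[N:4]1[N:7](C)[N:9](C)[CH:6]=[C:1]1C(C)=O`: N9-C6 and N4-C1; nothing breaks outright, N9-N7 drops to a single bond, and C6-C1 goes from triple to double.

As drawn, from left to right, this step is a 1,3-dipolar cycloaddition of an azimine to an alkyne.

The nitrogen partner is an open chain of three nitrogens, with N7 in the middle and N4 and N9 at the ends. N4 carries the formal negative charge and an ethoxycarbonyl group. N7 carries the formal positive charge and a methyl group, and N9 carries a methyl group of its own. The other partner is a terminal alkyne: C6 is the end carbon, with its hydrogen, and C1 is the inner carbon, with an acetyl group on it. The pairing as drawn puts the chain end with the methyl group on the carbon with the hydrogen, and the chain end with the ethoxycarbonyl group on the carbon with the acetyl group. The product is a five-membered ring of N4, N7, N9, C6 and C1, three nitrogens in a row and two carbons. It has no formal charges, and each of the three ring nitrogens now has three single bonds.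

As its zero a barrier has the separated molecules; every barrier here is an electronic energy at B3LYP-D3(BJ)/def2-SVP; a solvent model enters by single points alone, on the geometries optimised in the gas phase. This step's barrier stands at 4.3 kcal/mol in a conductor-like polarizable continuum model of acetonitrile and at 3.5 kcal/mol in the SMD (solvation model based on density) continuum model of acetonitrile: a change of -0.8 kcal/mol. Looking at all 418 counted steps of this class, the median shift of the barrier is -1.0 kcal/mol; eight of ten lie between -1.5 kcal/mol and -0.5 kcal/mol; this step belongs to those counted and lies within that span. When a further step of the class is taken up, to get the barrier in the SMD model of acetonitrile, take 1.0 kcal/mol off the one in the conductor-like model of acetonitrile, the margin being 0.5 kcal/mol, the farthest that the span runs from its median; that margin is on the change of model alone. On the present step 4.3 kcal/mol less 1.0 kcal/mol comes out at 3.3 kcal/mol, beside 3.5 kcal/mol computed in the SMD model of acetonitrile, so that 0.2 kcal/mol lies between the two, inside the margin; the barrier in the conductor-like model of acetonitrile, left as it is, lies 0.8 kcal/mol from the value computed in the SMD model of acetonitrile. On the same geometries the more reliable ωB97M-V/def2-TZVP puts this step's gas-phase barrier 8.6 kcal/mol higher than B3LYP-D3(BJ)/def2-SVP does.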